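The 3-methoxyphenyl member: `[CH:6]#[N+:8][CH2-:3].COc1cccc([C:2]#[CH:7])c1>>COc1cccc([C:2]2=[CH:7][CH:6]=[N:8][CH2:3]2)c1`

The 4-pyridyl member: `[CH:6]#[N+:8][CH2-:3].c1cc([C:2]#[CH:7])ccn1>>c1cc([C:2]2=[CH:7][CH:6]=[N:8][CH2:3]2)ccn1`

Each of the two reactions drawn here, read from left to right, is a 1,3-dipolar cycloaddition of a nitrile ylide to an alkyne.

One change separates the two: the group on C2. In the 3-methoxyphenyl member, C2 carries a benzene ring with a methoxy group meta to the alkyne. In the 4-pyridyl member, C2 carries a pyridine ring, joined through the ring carbon opposite the ring nitrogen. The ylide is identical in both: a three-atom chain C6, N8, C3, with one hydrogen on C6, two on C3, a positive formal charge on N8 and a negative one on C3. The other partner is a terminal alkyne in both members, with C2 triply bonded to C7 and one hydrogen on C7. Two bonds form in each reaction: C6-C7 and C3-C2. None breaks. C7-C2, a triple bond in the alkyne, is a double bond in the product, and so is C6-N8, a triple bond in the ylide. The changed group sits directly on a reacting atom: C2 is one end of the new bond C3-C2. Each product holds a five-membered ring containing one nitrogen, a carbon-nitrogen double bond and a carbon-carbon double bond. The aryl group stays outside that ring as a substituent on it.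

The energies in both media rest on the geometries optimised in the gas phase; all barriers here are electronic energies from one level, B3LYP-D3(BJ)/def2-SVP; the two barriers have one kind of zero: the separated molecules; which barrier is the lower is said only for gaps over 1.0 kcal/mol.

In the gas phase, the 3-methoxyphenyl member has a barrier of 6.1 kcal/mol and the 4-pyridyl member one of 4.1 kcal/mol; between the two lies a gap of 2.0 kcal/mol, the 4-pyridyl member being the lower.

In a conductor-like polarizable continuum model of acetonitrile the barrier is 8.1 kcal/mol for the 3-methoxyphenyl member and 5.3 kcal/mol for the 4-pyridyl member: the two lie 2.8 kcal/mol apart, and the 4-pyridyl member has the lower barrier.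

The change from the gas phase to the conductor-like model of acetonitrile moves the 3-methoxyphenyl member's barrier by +2.0 kcal/mol and the 4-pyridyl member's by +1.2 kcal/mol; the gap between the two, counted as the 4-pyridyl member's barrier less the 3-methoxyphenyl member's, changes from -2.0 kcal/mol to -2.8 kcal/mol, by 0.8 kcal/mol.

Over 136 counted pairs, made of 153 reactions of this class, a barrier's move has a median size of 1.8 kcal/mol, a gap's move one of 0.5 kcal/mol, and eight of ten gaps move by no more than 0.9 kcal/mol; among the 99 pairs with a called gap in the gas phase the order is the same in the conductor-like model of acetonitrile for 89, the other way round for none and too close to call for 10; the count holds this pair too.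

When a further pair of the class is taken up, the estimate of the gap in the conductor-like model of acetonitrile is the gap in the gas phase, to within 0.9 kcal/mol in eight cases of ten; a single barrier is another matter: its median move, 1.8 kcal/mol, is at least twice the gap's, 0.5 kcal/mol; none of these numbers says how accurate the continuum model is.

Worked on this pair: a move of 0.8 kcal/mol, within the 0.9 kcal/mol that eight of ten keep; and the order stands: the lower barrier is the 4-pyridyl member's in the gas phase and in the conductor-like model of acetonitrile.

How often such an estimate holds was counted on some computed cases of the class; for further cases it may hold less often.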